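What can be read off the drawing before any energy is asked for? In the dienal `C/[CH:6]=[CH:4]/[CH:7]=[CH:8]/C=O` a methyl group sits on C6 and a formyl group on C8. In the aldehyde `C[CH:1]=[O:3]` a methyl group sits on C1, which is double-bonded to O3. C6-C1 forms and C8-O3 forms, and the product `C[C@H:6]1[CH:4]=[CH:7][C@@H:8](C=O)[O:3][C@@H:1]1C` holds a six-membered ring with one oxygen in it.

How high should the climb be? The forecaster reasoned that the formyl group draws electrons out of the diene, while the plain aldehyde should be neither a good donor nor a good acceptor. It reasoned that neither sense of pairing would be developed, so the barrier should be high for a cycloaddition. The forecaster argued that giving up a strong carbonyl pi bond should cost part of the energy released, and that the diene would also give up its conjugation with the formyl group.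

A number needs its convention stated beforehand: unless something else is named, an energy here is an electronic energy at ωB97M-V/def2-TZVP on geometries from B3LYP-D3(BJ)/def2-SVP in the gas phase, and a barrier is counted from the separated molecules. The saddle point, whose reacting atoms form a ring of six, is exo, with the formyl group on C8 s-trans to the reacting double bond beside it, and stands at a barrier of 32.4 kcal/mol in electronic energy above the separated molecules at ωB97M-V/def2-TZVP//B3LYP-D3(BJ)/def2-SVP in the gas phase. On the height of that climb, the blind forecast of 29.0 kcal/mol for the barrier in electronic energy above the separated molecules at ωB97M-V/def2-TZVP//B3LYP-D3(BJ)/def2-SVP in the gas phase lies 3.4 kcal/mol under the calculated value. The blind forecast of -17.0 kcal/mol for the reaction energy in electronic energy between the separate, relaxed molecules of the two sides at ωB97M-V/def2-TZVP//B3LYP-D3(BJ)/def2-SVP in the gas phase lies 3.3 kcal/mol over the calculated value.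

Which kind of energy is meant? With the vibrational ground level counted in, the calculation has a barrier of 34.6 kcal/mol in electronic energy with zero-point energy above the separated molecules at ωB97M-V/def2-TZVP//B3LYP-D3(BJ)/def2-SVP in the gas phase. The thermal step comes next, and going from electronic energy to enthalpy at B3LYP-D3(BJ)/def2-SVP in the gas phase moves the barrier, counted from the separated molecules, by 1.0 kcal/mol, which counts as about the same. The free energy of activation is the difference in free energy between the saddle point and the chosen starting point, thermal and entropic terms included. For this saddle point it amounts to a barrier of 47.8 kcal/mol in free energy (harmonic, 1 atm) above the separated molecules at ωB97M-V/def2-TZVP//B3LYP-D3(BJ)/def2-SVP in the gas phase. How are the softest vibrations handled? Treated after Grimme, they leave a barrier of 47.9 kcal/mol in free energy (low modes after Grimme, 1 atm) above the separated molecules at ωB97M-V/def2-TZVP//B3LYP-D3(BJ)/def2-SVP in the gas phase. Which standard state? The other choice yields a barrier of 46.0 kcal/mol in free energy (low modes after Grimme, 1 M) above the separated molecules at ωB97M-V/def2-TZVP//B3LYP-D3(BJ)/def2-SVP in the gas phase.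

From where is the count taken? Starting at the complex, the same saddle point shows a barrier of 33.0 kcal/mol in electronic energy above the complex of the two partners at ωB97M-V/def2-TZVP//B3LYP-D3(BJ)/def2-SVP in the gas phase.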